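`C[C:7](C)([O:8][CH:1]=[CH2:9])[CH:2]=[CH2:5]`

A: Begin with the bonds. C9-C5 forms and O8-C7 breaks. In the reactant `C[C:7](C)([O:8][CH:1]=[CH2:9])[CH:2]=[CH2:5]`, O8 links the vinyl group C1, C9 to C7, and C7 carries two methyl groups and the vinyl group C2, C5.
B: And the bonds around them?
A: C1-O8 rises to a double bond, and so C1 ends as an aldehyde carbon. C7-C2 rises to a double bond. C9-C1 drops to a single bond. C2-C5 drops to a single bond. The product is `C[C:7](C)=[CH:2][CH2:5][CH2:9][CH:1]=[O:8]`.
B: What shape does the saddle point take?
A: There the reacting atoms form a ring of six atoms, a boat. The saddle point and the minima on both sides were optimised at B3LYP-D3(BJ)/def2-SVP; every other level is a single point on those structures.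
B: Then I have three questions. What does each other level do to the barrier? How high is the barrier at each of them? What is the reaction energy?
A: A convention comes before any energy: unless something else is named, an energy here is an electronic energy at B3LYP-D3(BJ)/def2-SVP in the gas phase, and a barrier is counted from the reactant at its lowest located minimum.
B: Take the shifts in the order of the names.
A: For the same functional with its dispersion term left off, in electronic energy in the gas phase, the change from B3LYP-D3(BJ)/def2-SVP to B3LYP/def2-SVP//B3LYP-D3(BJ)/def2-SVP raises the barrier, counted from the reactant at its lowest located minimum, by 2.1 kcal/mol.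
B: Next functional, same basis set?
A: There, in electronic energy in the gas phase, the change from B3LYP-D3(BJ)/def2-SVP to M06-2X/def2-SVP//B3LYP-D3(BJ)/def2-SVP raises the barrier, counted from the reactant at its lowest located minimum, by 10.2 kcal/mol.
B: And its other basis set?
A: In electronic energy in the gas phase, the change from B3LYP-D3(BJ)/def2-SVP to M06-2X/def2-TZVP//B3LYP-D3(BJ)/def2-SVP raises the barrier, counted from the reactant at its lowest located minimum, by 9.3 kcal/mol.
B: One level remains.
A: In electronic energy in the gas phase, the change from B3LYP-D3(BJ)/def2-SVP to ωB97M-V/def2-TZVP//B3LYP-D3(BJ)/def2-SVP raises the barrier, counted from the reactant at its lowest located minimum, by 8.0 kcal/mol.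
B: Now the barriers themselves, same order.
A: Keeping the structures of the saddle point and of the minima on both sides as B3LYP-D3(BJ)/def2-SVP gave them, the barrier in electronic energy above the reactant at its lowest located minimum in the gas phase is 25.3 kcal/mol at B3LYP-D3(BJ)/def2-SVP, 27.4 kcal/mol at B3LYP/def2-SVP, 35.5 kcal/mol at M06-2X/def2-SVP, 34.6 kcal/mol at M06-2X/def2-TZVP and 33.3 kcal/mol at ωB97M-V/def2-TZVP.
B: And the reaction energy, starting with the level of the geometries?
A: The calculation finds a -20.0 kcal/mol reaction energy in electronic energy between the separate, relaxed molecules of the two sides at B3LYP-D3(BJ)/def2-SVP in the gas phase.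
B: With the dispersion term left off?
A: The single points give a -20.6 kcal/mol reaction energy in electronic energy between the separate, relaxed molecules of the two sides at B3LYP/def2-SVP//B3LYP-D3(BJ)/def2-SVP in the gas phase.
B: The next pair?
A: These two come out as a -17.6 kcal/mol reaction energy in electronic energy between the separate, relaxed molecules of the two sides at M06-2X/def2-SVP//B3LYP-D3(BJ)/def2-SVP in the gas phase and a -16.3 kcal/mol reaction energy in electronic energy between the separate, relaxed molecules of the two sides at M06-2X/def2-TZVP//B3LYP-D3(BJ)/def2-SVP in the gas phase.
B: And the remaining level?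
A: It yields a -18.1 kcal/mol reaction energy in electronic energy between the separate, relaxed molecules of the two sides at ωB97M-V/def2-TZVP//B3LYP-D3(BJ)/def2-SVP in the gas phase.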